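Straight off the drawing, `C[Si:8](C)(C)[CH2:5][C:2](CC1CC1)=[O:6]>>C[Si:8](C)(C)[O:6][C:2](CC1CC1)=[CH2:5]`, a trimethylsilyl group sits on the methylene carbon C5, and C5 is bonded to the carbonyl carbon C2.

The step drawn here, read from left to right, is a 1,3-shift of a silyl group from carbon to oxygen.

The reactant is a ketone with the silicon substituent on one of its two alpha carbons. Si8 bears three methyl groups and C5, which makes four carbon neighbours. C5 bears two hydrogens, Si8 and C2. C2 has three neighbours: C5, the double-bonded oxygen O6, and the methylene carbon of the side chain. That side chain is a cyclopropylmethyl group, one methylene carbon joining C2 to a three-membered ring. O6 has C2 as its single neighbour, and the drawing carries no formal charge on any atom.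

Si8, C5, C2 and O6 make up a connected chain of four atoms, with Si8 at one end and O6 at the other. All the changes lie inside this chain. The three methyl groups and the cyclopropylmethyl side chain appear unchanged on both sides of the arrow, and reactant and product are isomers.

Four bonds change. Si8-O6 forms, joining the two ends of the chain. Si8-C5 breaks. C5-C2 rises to a double bond, and C2-O6 drops to a single bond. Of these four, one bond is new and one is lost, while the other two keep their atoms and change their order.

The product is a silyl enol ether. New in it are the silicon-oxygen bond, which puts the trimethylsilyl group on O6, and the carbon-carbon double bond, which makes C5 a methylene end.

Counted from the reactant at its lowest located minimum; in this class one molecule passes through the saddle point; all at B3LYP-D3(BJ)/def2-SVP in the gas phase, the geometries and harmonic frequencies too.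

The energy that vibrations keep at absolute zero, the zero-point energy, differs between starting point and saddle point: that difference is added.

In electronic energy 34.6 kcal/mol, with zero-point energy 33.7 kcal/mol: this reaction's correction comes to -0.9 kcal/mol.

135 reactions of the class are counted: their median correction is -1.0 kcal/mol, and four of five run from -1.2 kcal/mol to -0.8 kcal/mol.

Taking 1.0 kcal/mol off the electronic barrier of each of these reactions gave the one with zero-point energy to within 0.2 kcal/mol in at least four cases in five: the margin to keep.

Here: 33.6 kcal/mol with the median correction, 33.7 kcal/mol by the calculation: 0.1 kcal/mol apart, inside the margin.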